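In `C[CH:7](C)[CH2:4]N`, C7 carries two methyl groups and the hydrogen H7, and the neighbouring carbon C4 carries an amino group and the hydrogen H4. In `[H]/[N:8]=[CH:5]/N`, C5 carries an amino group and one hydrogen and is double-bonded to N8, which bears one hydrogen as well. So there are two neighbouring carbons that each hold a hydrogen on one side and a carbon-nitrogen double bond on the other.

The change as drawn is `[H]/[N:8]=[CH:5]/N.C[CH:7](C)[CH2:4]N>>C[C:7](C)=[CH:4]N.N[CH2:5][NH2:8]`. Read as a chemist reads a scheme, two hydrogens leave one molecule and land on the other. Two bonds form, C5-H4 and N8-H7, and two break, H4-C4 and H7-C7. C7-C4 rises to a double bond and C5-N8 drops to a single bond. The methyl groups and both amino groups stay where they are as drawn, and no new bond links two heavy atoms. The reacting atoms form a ring of six atoms at the transition state: C4, H4, C5, N8, H7 and C7.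

From the structures alone, one would expect the two hydrogens to travel differently. The forecaster reasoned that the amino group on C4 would push electron density toward H4. H4 should move like a hydride toward C5, and H7 should move more like a proton toward the basic N8. The forecaster concluded that this polarization would give a path in two recognizable stages. The forecaster thought that H7-C7 and N8-H7 would change together along the path, since a hydrogen in flight between two heavy atoms should stand at a similar stage on both sides. The forecaster argued that breaking two strong carbon-hydrogen bonds would cost a great deal when only a carbon-carbon pi bond and ordinary single bonds would form. It guessed that the transition state would be central, with both hydrogens shared.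

Now to what the calculation finds along the path. The level is B3LYP-D3(BJ)/def2-SVP in the gas phase and the energies are given in electronic energy, unless something else is named; a barrier is counted from the complex of the two partners. Charges are IAO charges and bond orders are Wiberg bond orders in the IAO basis. Four bonds are worth watching on the way: C5-H4 and N8-H7, which are forming, and H4-C4 and H7-C7, which are breaking. In the calculation, 1% into the stretch of the path in which the bonds change, the electronic energy at B3LYP-D3(BJ)/def2-SVP in the gas phase stands at 18.6 kcal/mol above the complex of the two partners; C5-H4 is 2.15 Å long (bond order 0.02), N8-H7 is 1.78 Å long (0.08), H4-C4 is 1.10 Å long (0.93), H7-C7 is 1.09 Å long (0.85).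

How far have the two hydrogens moved by the middle of that stretch? 50% into that stretch the energy stands at 47.2 kcal/mol; C5-H4 is 1.61 Å long (bond order 0.17), N8-H7 is 1.44 Å long (0.27), H4-C4 is 1.16 Å long (0.77), H7-C7 is 1.24 Å long (0.64).

Where along the way is the top of the climb? The transition state comes at 62% of the stretch of the path in which the bonds change. The climb to that saddle point comes out as a barrier of 58.5 kcal/mol in electronic energy above the complex of the two partners at B3LYP-D3(BJ)/def2-SVP in the gas phase. Next to it stands a barrier of 66.1 kcal/mol in electronic energy above the complex of the two partners at ωB97M-V/def2-TZVP//B3LYP-D3(BJ)/def2-SVP in the gas phase. The blind forecast of 42.0 kcal/mol for the barrier in electronic energy above the complex of the two partners at B3LYP-D3(BJ)/def2-SVP in the gas phase lies 16.5 kcal/mol under the calculated value. On position, the blind forecast that the transition state would be central holds: judged by how far the bond changes have come, the transition state is central.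

Now the two hydrogens, one at a time. What happens around H7? H7-C7 reaches half of its change at 56% of the stretch of the path in which the bonds change, and N8-H7 reaches half of its change at 56% of that stretch. Around H4, H4-C4 reaches half of its change at 64% of that stretch, and C5-H4 reaches half of its change at 64% of that stretch. Across the two hydrogens, at the transition state, H7-C7 is further along than H4-C4, and N8-H7 is further along than C5-H4 at the transition state. As to the sequence, the blind forecast that the two bonds would change together along the path is left without a verdict here. The forecast that the path would run in two stages does not hold: the path runs in one stage.

Take one last look at those four bonds past the saddle point. 74% into the stretch of the path in which the bonds change, the electronic energy at B3LYP-D3(BJ)/def2-SVP in the gas phase stands at 49.7 kcal/mol above the complex of the two partners; C5-H4 is 1.18 Å long (bond order 0.73), N8-H7 is 1.06 Å long (0.78), H4-C4 is 1.58 Å long (0.21), H7-C7 is 1.68 Å long (0.14). The point at 74% of that stretch is not the path's end: its energy stands 37.3 kcal/mol above the minimum at the product end of the path. The calculation gives a reaction energy of 12.4 kcal/mol in electronic energy between the minima at the two ends of the path at B3LYP-D3(BJ)/def2-SVP in the gas phase.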